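On seeing `CC/[CH:7]=[CH:5]\[CH2:3][O:1][CH:2]=[CH2:4]` and `CC[C@@H:7]([CH2:4][CH:2]=[O:1])[CH:5]=[CH2:3]`, the forecaster pictured a single shift around a cycle made of O1, C2, C4, C7, C5 and C3. No intermediate was expected along the way. The drawn structures give the frame for this. C4-C7 forms and O1-C3 breaks. C2-O1 rises to a double bond and so does C3-C5, while C4-C2 drops to a single bond, as does C5-C7. The product carries an aldehyde group at C2 and a terminal alkene at C3 and C5. An ethyl group stands on C7, and the alkene between C5 and C7 is drawn cis.

The forecaster reasoned that the cis ethyl group would be pushed into an unfavourable position in a chair arrangement. It reasoned further that an alkyl group on the carbon receiving the new bond would resist the approach of C4. Both effects were expected to add somewhat to the barrier of the unsubstituted ether. The forecaster thought that this parent barrier would already be high, since two double bonds must be reorganised and a strong carbon-oxygen bond broken. The emerging carbonyl group was expected to supply driving force and to keep the barrier from going higher still. The ordering of the chain into a chair should, in the forecaster's view, cost some additional free energy.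

For the geometry, the forecaster assumed a somewhat dissociative character. The carbon-oxygen bond was expected to be stretched clearly beyond its usual length, while the new carbon-carbon bond would still be long. The forecaster judged that making and breaking would have come about equally far, and it concluded that the transition state would be central.

In the calculation the reacting atoms form a ring of six atoms at the transition state, in a chair shape, and the path has a single stage. The breaking bond starts with O1-C3 at 1.42 Å at the reactant end of the path, and the optimised saddle point has O1-C3 at 1.93 Å at the transition state. On this distance, the forecast of 1.95 Å for O1-C3 is 0.02 Å longer than the calculated value and counts as a hit. The other contact of the ring appears with C4-C7 at 2.38 Å, against C4-C7 at 1.55 Å at the product end of the path. The blind forecast of 2.25 Å for C4-C7 at the transition state is 0.13 Å shorter than the calculated value and counts as a hit.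

How far has each bond come at that point? A convention is needed here: bond orders are Wiberg bond orders in the IAO basis and charges are IAO charges, at B3LYP-D3(BJ)/def2-SVP. The saddle point shows a bond order of 0.43 for O1-C3 at the transition state and a bond order of 0.29 for C4-C7. Expressed as progress, O1-C3 has made 54% of its change in bond order, and C4-C7 has made 30% of its change in bond order. Breaking is thus further along than making, whereas the forecaster had expected the two to have come about equally far. Over both, the two forming and breaking bonds have made 42% of their change in bond order on average, and the computed structure has a synchronicity of 0.71 at the transition state. As to the position along the path, the blind forecast that the transition state would be central holds: the transition state is central.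

The energies remain, and their convention comes once: energies are given in free energy (low modes after Grimme, 1 M) at ωB97M-V/def2-TZVP//B3LYP-D3(BJ)/def2-SVP in the gas phase, unless something else is named, and a barrier is counted from the minimum at the reactant end of the path. The rearrangement comes out with a -16.1 kcal/mol reaction energy in free energy (low modes after Grimme, 1 M) between the minima at the two ends of the path at ωB97M-V/def2-TZVP//B3LYP-D3(BJ)/def2-SVP in the gas phase. The climb to the chair saddle point is a barrier of 31.6 kcal/mol in free energy (low modes after Grimme, 1 M) above the minimum at the reactant end of the path at ωB97M-V/def2-TZVP//B3LYP-D3(BJ)/def2-SVP in the gas phase. For this height, the blind forecast of 32.0 kcal/mol for the barrier in free energy (low modes after Grimme, 1 M) above the minimum at the reactant end of the path at ωB97M-V/def2-TZVP//B3LYP-D3(BJ)/def2-SVP in the gas phase lies 0.4 kcal/mol over the calculated value and counts as a hit.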